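The ring of atoms in which the bonds change has four members at the saddle point of `N[N:6]1[CH:3]=[N:4]C[CH2:9]1>>N/[N:6]=[CH:3]/[N:4]1C[CH2:9]1`. The steps of one class all share one pattern of changing bonds between the same elements; in this step a carbon-nitrogen bond forms, a carbon-nitrogen bond breaks, a carbon-nitrogen single bond becomes a double bond and a carbon-nitrogen double bond becomes a single bond; the members are steps that start from one molecule, taken from a public data set and computed anew. The sorting looks at the changing bonds and at which of them share an atom, at nothing beyond in the molecule; the members hold up to 9 non-hydrogen atoms. The reactant is a five-membered ring, read round as N6, C3, N4, an unlabelled methylene carbon and C9. N6 bears an amino group outside the ring, and its two ring neighbours are C3 and C9. C3 bears one hydrogen and is joined to N4 by the only double bond of the molecule. N4 bears no hydrogen, and its single bond runs to the unlabelled methylene carbon. C9 is a methylene carbon too, bonded to that unlabelled carbon and to N6, which places it one carbon away from N4. The chain N4, C3, N6, C9 holds the reacting atoms, and its two ends are the atoms to be joined. C9-N4 forms and C9-N6 breaks. N6-C3 rises to a double bond, and C3-N4 drops to a single bond. What is new in the product is a three-membered ring of N4, C9 and the unlabelled methylene carbon; N4 now bears that ring and C3, and N6, outside any ring, bears the amino group and the double bond to C3. The two barriers are taken from the minimum at the reactant end of the path; one level serves throughout, B3LYP-D3(BJ)/def2-SVP, for geometries and harmonic frequencies too; free energies are for an ideal gas at 1 atm, 298.15 K; in this class one molecule passes through the saddle point. A Gibbs free energy of activation adds to the electronic barrier the changes in zero-point energy, thermal enthalpy and, times minus the temperature, entropy. This step's barrier is 69.9 kcal/mol in electronic energy and 66.1 kcal/mol in free energy: a correction of -3.8 kcal/mol. One molecule keeps its translation and nearly all its rotation: the entropy term alone comes to -0.7 kcal/mol. 76 steps of the class are counted: their median correction is -1.8 kcal/mol, and four of five run from -3.2 kcal/mol to -0.7 kcal/mol; this step's correction lies under that range. The rule to carry over: electronic barrier less 1.8 kcal/mol gives the barrier in free energy, within 1.4 kcal/mol for at least four in five counted steps. Here: 69.9 kcal/mol less 1.8 kcal/mol leaves 68.1 kcal/mol, against 66.1 kcal/mol computed: 2.0 kcal/mol apart, outside the margin.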